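`O=[C:7]=[CH:6]Br.Clc1ccccc1[CH:5]=[O:9]>>O=[C:7]1[C@H:6](Br)[C@@H:5](c2ccccc2Cl)[O:9]1`

`O=[C:7]=[CH:6]Br.FC(F)[CH:5]=[O:9]>>O=[C:7]1[C@H:6](Br)[C@@H:5](C(F)F)[O:9]1`

Read from left to right, both reactions drawn here are of one class: each is a [2+2] cycloaddition of a ketene with a carbonyl compound to a beta-lactone.

The single change between the two structures lies on C5, the aldehyde carbon and an atom that forms a new bond: the 2-chlorophenyl member carries a 2-chlorophenyl group there, the difluoromethyl member a difluoromethyl group. Both reactions start from bromoketene, in which C7 bears the carbonyl oxygen and is doubly bonded to C6, while C6 carries the bromine and one hydrogen. The aldehyde of the 2-chlorophenyl member is a benzaldehyde with chlorine on the ring carbon adjacent to the one that holds C5. The aldehyde of the difluoromethyl member is difluoroacetaldehyde, in which the carbon bonded to C5 bears two fluorines and one hydrogen. In both reactions, the new bonds are C6-C5 and C7-O9. C6-C7 drops to a single bond, and so does C5-O9, the carbonyl bond of the aldehyde. Each product is a beta-lactone with a four-membered ring. The ring runs from C5 through C6 and C7 to O9 and back to C5, with the bromine on C6, the exocyclic carbonyl oxygen on C7 and the varied group on C5.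

The barriers are given in electronic energy, in the gas phase; no lower barrier is named where the two lie within 1.0 kcal/mol; the energies at both levels rest on the geometries optimised at B3LYP-D3(BJ)/def2-SVP; both members' barriers are counted from the separated molecules.

At M06-2X/def2-TZVP the calculation gives 16.9 kcal/mol for the 2-chlorophenyl member and 18.3 kcal/mol for the difluoromethyl member; the gap is 1.4 kcal/mol, and the lower barrier is the 2-chlorophenyl member's.

The 2-chlorophenyl member comes to a barrier of 16.8 kcal/mol at ωB97M-V/def2-TZVP, the difluoromethyl member to one of 17.3 kcal/mol; with 0.5 kcal/mol between the two, the barriers are too close to call.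

The barriers move by -0.1 kcal/mol for the 2-chlorophenyl member and by -1.0 kcal/mol for the difluoromethyl member between M06-2X/def2-TZVP and ωB97M-V/def2-TZVP; the difluoromethyl member's barrier less the 2-chlorophenyl member's makes a gap of +1.4 kcal/mol before the change and of +0.5 kcal/mol after, a move of 0.9 kcal/mol.

Over 461 counted pairs, made of 357 reactions of this class, the sizes of the moves have these medians: 1.0 kcal/mol for a barrier, 0.2 kcal/mol for a gap; for eight of ten gaps the move is 0.6 kcal/mol or less; where the gap is called at M06-2X/def2-TZVP, in 335 pairs, the order holds at ωB97M-V/def2-TZVP in 322, turns in none and is too close to call in 13; this pair is one of those counted.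

When a further pair of the class is taken up, the gap at M06-2X/def2-TZVP stands for the gap at ωB97M-V/def2-TZVP, give or take 0.6 kcal/mol in eight cases of ten; a single barrier is another matter: its median move, 1.0 kcal/mol, is at least twice the gap's, 0.2 kcal/mol; these numbers are on the change of level alone, not on how true either level is.

Worked on this pair: a move of 0.9 kcal/mol, beyond the allowance of 0.6 kcal/mol; the pair's order, called at M06-2X/def2-TZVP, comes too close to call at ωB97M-V/def2-TZVP.

How often such an estimate holds was counted on some computed cases of the class; for further cases it may hold less often.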